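A: The forecaster's first thought on this step went to the azo bridge: `COC(=O)[C@@]1(SC)C[C@H:4]2[N:7]=[N:8][C@@H:2]1[CH:6]=[N:9]2>>COC(=O)[C@@]1(SC)C[CH:4]=[N:9][CH:6]=[CH:2]1.[N:8]#[N:7]`. As drawn, from left to right, this step is a retro-Diels-Alder loss of dinitrogen from the bridged adduct of an azine and an alkene or allene. The forecaster reasoned that the new triple bond of dinitrogen and the unlocking of the bicyclic framework should make the step strongly exothermic. The forecaster concluded that the transition state would be early and that both breaking bonds would be stretched only moderately.

B: What did it make of the two bonds, set against each other?

A: In the drawing, C2 is bonded to C6, and C6 carries the double bond to N9. C4 is bonded to N9 directly. The forecaster argued that density emerging at C2 could spread into that carbon-nitrogen double bond. It reasoned that the lone pair on N9 would help C4 slightly less. C2-N8 should then be somewhat longer than N7-C4 at the transition state.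

B: And the height of the barrier?

A: The forecaster expected a lower barrier than for a saturated bicyclic azo compound, given the conjugation gained by the ring left behind. It thought that the quaternary carbon bearing the ester and thiomethyl groups would limit that gain.

B: Now the calculation. What does the path look like?

A: The path runs in one stage. The optimised structures have C2-N8 measuring 1.52 Å at the reactant end of the path and C2-N8 measuring 1.88 Å at the transition state. The forecast of 2.15 Å for C2-N8 came out 0.27 Å too long.

B: And the other bond to the bridge?

A: Here the structures give N7-C4 measuring 1.51 Å at the reactant end of the path and N7-C4 measuring 1.77 Å at the transition state. The forecast of 2.05 Å for N7-C4 came out 0.28 Å too long. Side by side, N7-C4 at the transition state, 1.77 Å, is shorter than C2-N8, 1.88 Å. For the bonding, by bond order is meant the Wiberg bond order in the IAO basis, by charge the IAO charge, at B3LYP-D3(BJ)/def2-SVP.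

B: How far have the breaking bonds come, then?

A: The saddle point carries a C2-N8 bond order of 0.55 at the transition state and an N7-C4 bond order of 0.61. Elsewhere in the same structure stands an N8-N7 bond order of 2.33. The ring around it has a C2-C6 bond order of 1.25, a C4-N9 bond order of 1.25 and an N9-C6 bond order of 1.59. Counted as progress, C2-N8 has covered 41% of the way to its product bond order, and N7-C4 has covered 35% of the way to its product bond order. The two breaking bonds have made 38% of their change in bond order on average, with a synchronicity of 0.92 at the transition state. The blind forecast that the transition state would be early holds: this is an early transition state.

B: Then the energies. What does the whole step deliver?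

A: Unless the sentence names something else, read every energy as electronic energy with zero-point energy at M06-2X/def2-TZVP on geometries from B3LYP-D3(BJ)/def2-SVP in the gas phase and every barrier as measured from the reactant at its lowest located minimum. The step comes with a -42.6 kcal/mol reaction energy at M06-2X/def2-TZVP//B3LYP-D3(BJ)/def2-SVP in the gas phase, in electronic energy with zero-point energy, between the separate, relaxed molecules of the two sides.

B: What does a continuum medium do to the barrier?

A: In the computed energies, the barrier, counted from the reactant at its lowest located minimum, rises by 2.2 kcal/mol on the way from the gas phase into the SMD (solvation model based on density) continuum model of acetonitrile, at B3LYP-D3(BJ)/def2-SVP, in electronic energy. Alongside that, the barrier, counted from the reactant at its lowest located minimum, moves by 0.9 kcal/mol on the way from the gas phase into the SMD (solvation model based on density) continuum model of toluene, at B3LYP-D3(BJ)/def2-SVP, in electronic energy: the two values count as about the same.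

B: And across the functionals, how high is the barrier?

A: In the calculation, with the saddle point and the minima on both sides kept as optimised at B3LYP-D3(BJ)/def2-SVP, the barrier in electronic energy with zero-point energy above the reactant at its lowest located minimum in the gas phase comes to 5.3 kcal/mol at B3LYP-D3(BJ)/def2-SVP, 8.1 kcal/mol at PBE0-D3(BJ)/def2-TZVP, 9.0 kcal/mol at ωB97X-D/6-311+G(d,p), 8.9 kcal/mol at ωB97X-D/def2-TZVP and 7.2 kcal/mol at M06-2X/def2-TZVP. The blind forecast of 26.0 kcal/mol for the barrier in electronic energy with zero-point energy above the reactant at its lowest located minimum at M06-2X/def2-TZVP//B3LYP-D3(BJ)/def2-SVP in the gas phase came out 18.8 kcal/mol too high.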